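Look first at what sits where. In the diene `CC(=O)O[C:1]([CH:5]=[CH2:9])=[CH2:7]`, C1 carries the oxygen of the ester group and is joined to C7, a methylene end, and to C5, which leads on to the other methylene end, C9. In the dienophile `O=C/[CH:4]=[CH:2]/Cl`, the alkene carbon C4 bears the aldehyde and C2 bears the chlorine.

Each end of the diene has to find a carbon of the alkene, and there are two ways to pair them. In the para pairing, written out as `CC(=O)O[C:1]([CH:5]=[CH2:9])=[CH2:7].O=C/[CH:4]=[CH:2]/Cl>>CC(=O)O[C:1]1=[CH:5][CH2:9][C@@H:4](C=O)[C@H:2](Cl)[CH2:7]1`, C9-C4 forms and C7-C2 forms, and the product is `CC(=O)OC1=CC[C@@H](C=O)[C@H](Cl)C1`. In the meta pairing, written out as `CC(=O)O[C:1]([CH:5]=[CH2:9])=[CH2:7].O=C/[CH:4]=[CH:2]/Cl>>CC(=O)O[C:1]1=[CH:5][CH2:9][C@H:2](Cl)[C@@H:4](C=O)[CH2:7]1`, C9-C2 forms and C7-C4 forms, and the product is `CC(=O)O[C:1]1=[CH:5][CH2:9][C@H:2](Cl)[C@@H:4](C=O)[CH2:7]1`. In either pairing the rest of the bonding shifts the same way: C5-C1 rises to a double bond, C9-C5 and C1-C7 each drop to a single bond, and C4-C2 drops to a single bond. Each pairing also goes by two names, endo and exo, which makes four paths: endo para, exo para, endo meta and exo meta. In all four the reacting atoms form a ring of six atoms at the transition state, and in all four the aldehyde carbonyl is s-cis to the reacting C4-C2 double bond.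

What should the structures alone lead a chemist to guess? The forecaster reasoned that the oxygen on C1 would enrich C7 most of all. It reasoned that the aldehyde would leave C2 as the most electron-poor alkene carbon. The para pairing should therefore give the best match of C7 with C2 and C9 with C4. The meta paths would pair the richest diene end with the weaker acceptor carbon. The forecaster expected that endo would beat exo in both pairings, since the aldehyde carbonyl could gain extra overlap with the diene. The forecaster judged that the meta mismatch would cost more than the loss of that overlap. Both para paths should then lie below both meta paths, with barriers rising in the order endo para, exo para, endo meta, exo meta.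

Barriers are counted from the separated molecules; unless something else is named they are given in electronic energy, in the gas phase, at ωB97M-V/def2-TZVP//B3LYP-D3(BJ)/def2-SVP. For the row of four paths, the blind forecast that the barriers would rise in the order the endo para path, the exo para path, the endo meta path and the exo meta path does not hold: in rising order of the barrier in electronic energy above the separated molecules at ωB97M-V/def2-TZVP//B3LYP-D3(BJ)/def2-SVP in the gas phase: the endo para path, 15.7 kcal/mol, and the endo meta path, 16.1 kcal/mol, about the same; the exo meta path, 17.4 kcal/mol, and the exo para path, 17.5 kcal/mol, about the same.

Now the two endo paths side by side: the barrier in electronic energy above the separated molecules at ωB97M-V/def2-TZVP//B3LYP-D3(BJ)/def2-SVP in the gas phase of the endo meta path and that of the endo para path lie 0.4 kcal/mol apart, which counts as about the same. The endo para path and the endo meta path lie too close to name a winner. Turning to the para pairing, the barrier in electronic energy above the separated molecules at ωB97M-V/def2-TZVP//B3LYP-D3(BJ)/def2-SVP in the gas phase of the exo para path lies 1.8 kcal/mol above that of the endo para path. Across the pairings, the barrier in electronic energy above the separated molecules at ωB97M-V/def2-TZVP//B3LYP-D3(BJ)/def2-SVP in the gas phase of the exo meta path lies 1.7 kcal/mol above that of the endo para path. The series as a whole covers a range of 1.8 kcal/mol between the lowest and the highest value of the barrier in electronic energy above the separated molecules at ωB97M-V/def2-TZVP//B3LYP-D3(BJ)/def2-SVP in the gas phase in the series.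

How far have the new bonds come by the transition state? Bond orders are Wiberg bond orders in the IAO basis and charges are IAO charges, at B3LYP-D3(BJ)/def2-SVP. The transition state is early in all four paths. Of the two new bonds in the para pairing, C7-C2 has made 51% of its change in bond order at the transition state of the endo para path, and C9-C4 has made 19% of its change in bond order. At the transition state of the endo para path, C7-C2 is further along than C9-C4. The other para shape reads this way: C7-C2 has made 48% of its change in bond order at the transition state of the exo para path, and C9-C4 has made 22% of its change in bond order. At the transition state of the exo para path, C9-C4 is less advanced than C7-C2.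

The meta pairing makes a different pair of bonds. Here C9-C2 has made 46% of its change in bond order at the transition state of the endo meta path, and C7-C4 has made 27% of its change in bond order. C9-C2 is further along than C7-C4 at the transition state of the endo meta path. For the remaining path, C9-C2 has made 43% of its change in bond order at the transition state of the exo meta path, and C7-C4 has made 29% of its change in bond order.

The method used for the structures supplies a second set of barriers. Among them is a barrier on the endo para path of 8.3 kcal/mol in electronic energy above the separated molecules at B3LYP-D3(BJ)/def2-SVP in the gas phase. Beside it stands a barrier on the endo meta path of 9.1 kcal/mol in electronic energy above the separated molecules at B3LYP-D3(BJ)/def2-SVP in the gas phase. Then comes a barrier on the exo para path of 9.9 kcal/mol in electronic energy above the separated molecules at B3LYP-D3(BJ)/def2-SVP in the gas phase. Also in the set is a barrier on the exo meta path of 10.8 kcal/mol in electronic energy above the separated molecules at B3LYP-D3(BJ)/def2-SVP in the gas phase.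

What about the finished rings? On the product side, in rising order of the reaction energy in electronic energy between the separate, relaxed molecules of the two sides at ωB97M-V/def2-TZVP//B3LYP-D3(BJ)/def2-SVP in the gas phase: the endo meta path, -50.6 kcal/mol, and the exo meta path, -50.6 kcal/mol, about the same; the endo para path, -48.4 kcal/mol, and the exo para path, -48.4 kcal/mol, about the same.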